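Before any number, what do the structures themselves say? The reaction as drawn is `O=c1o[cH:6][cH:2][cH:8][cH:5]1.C/[CH:7]=[CH:1]/Br>>C[C@@H:7]1[C@@H:6]2OC(=O)[C@@H:5]([CH:8]=[CH:2]2)[C@H:1]1Br`. In the ring of `O=c1[cH:5][cH:8][cH:2][cH:6]o1`, C5 stands next to the carbonyl carbon and C6 stands next to the ring oxygen. In `C/[CH:7]=[CH:1]/Br`, C1 carries the bromine and C7 carries the methyl group. As drawn, from left to right, this step is a Diels-Alder reaction of a 2-pyrone with an alkene. Two bonds form, C5-C1 and C6-C7, so the carbon with the bromine becomes attached to the ring carbon beside the carbonyl, and the carbon with the methyl group to the ring carbon beside the ring oxygen. C1-C7 drops to a single bond. In the ring, C5-C8 and C2-C6 drop to single bonds, and C8-C2 rises to a double bond. The ring oxygen and the carbonyl carbon remain in the product as a bridge between C5 and C6.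

What has to be known now? How high is the saddle point, what is the energy of the whole reaction, and how much does each figure depend on the level of theory? A sceptic asks first where the structures come from. The saddle point and the minima on both sides were optimised at B3LYP-D3(BJ)/def2-SVP, and every other level met below is a single point on those structures. Unless something else is named, an energy here is an electronic energy at B3LYP-D3(BJ)/def2-SVP in the gas phase and a barrier is counted from the separated molecules.

How high, then, is the saddle point at the geometry's own level? The calculation finds an 18.6 kcal/mol barrier at B3LYP-D3(BJ)/def2-SVP in the gas phase, in electronic energy, above the separated molecules. For the whole reaction, the same level has a -26.4 kcal/mol reaction energy at B3LYP-D3(BJ)/def2-SVP in the gas phase, in electronic energy, between the separate, relaxed molecules of the two sides.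

What happens to these figures if the basis set alone is changed? On those geometries, the answer is a 22.4 kcal/mol barrier at B3LYP-D3(BJ)/def2-TZVP//B3LYP-D3(BJ)/def2-SVP in the gas phase, in electronic energy, above the separated molecules. Going from B3LYP-D3(BJ)/def2-SVP to B3LYP-D3(BJ)/def2-TZVP//B3LYP-D3(BJ)/def2-SVP, in electronic energy in the gas phase, raises the barrier, counted from the separated molecules, by 3.8 kcal/mol. For the whole reaction, there is a -20.2 kcal/mol reaction energy at B3LYP-D3(BJ)/def2-TZVP//B3LYP-D3(BJ)/def2-SVP in the gas phase, in electronic energy, between the separate, relaxed molecules of the two sides.

And a level that differs from the geometry's own in both functional and basis set? On the same geometries, the answer comes out as a 19.5 kcal/mol barrier at M06-2X/6-31G(d)//B3LYP-D3(BJ)/def2-SVP in the gas phase, in electronic energy, above the separated molecules. Going from B3LYP-D3(BJ)/def2-SVP to M06-2X/6-31G(d)//B3LYP-D3(BJ)/def2-SVP, in electronic energy in the gas phase, moves the barrier, counted from the separated molecules, by 0.9 kcal/mol: the two values count as about the same. The whole reaction comes out with a -32.9 kcal/mol reaction energy at M06-2X/6-31G(d)//B3LYP-D3(BJ)/def2-SVP in the gas phase, in electronic energy, between the separate, relaxed molecules of the two sides.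

One level remains to be asked, with a third functional and the basis set of the first single point. Its barrier is a 26.0 kcal/mol barrier at ωB97X-D/def2-TZVP//B3LYP-D3(BJ)/def2-SVP in the gas phase, in electronic energy, above the separated molecules. Its figure for the whole reaction is a -27.2 kcal/mol reaction energy at ωB97X-D/def2-TZVP//B3LYP-D3(BJ)/def2-SVP in the gas phase, in electronic energy, between the separate, relaxed molecules of the two sides. Going from B3LYP-D3(BJ)/def2-SVP to ωB97X-D/def2-TZVP//B3LYP-D3(BJ)/def2-SVP, in electronic energy in the gas phase, raises the barrier, counted from the separated molecules, by 7.4 kcal/mol.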